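What could be seen in advance was the drawn reaction with its labelled atoms and the list of bonds that change: `CC(=O)[CH:5]=[N+:9]=[N-:1].Clc1ccc(C[C:6]#[CH:3])cc1>>CC(=O)[C@H:5]1[N:9]=[N:1][CH:3]=[C:6]1Cc1ccc(Cl)cc1`. What could not be seen was any number of the calculation: the forecaster had no barrier, no length and no charge to work from. As drawn, from left to right, this step is a 1,3-dipolar cycloaddition of a diazo compound to an alkyne. Partner A is `CC(=O)[CH:5]=[N+:9]=[N-:1]`, which bears N1, C5 and N9, and partner B is `[CH:3]#[C:6]Cc1ccc(Cl)cc1`, which bears C3 and C6. The drawing shows an acetyl group on C5 and a chlorobenzyl group on C6. C5-C6 and N1-C3 form, and the drawn product holds a ring of five atoms: C5, N9, N1, C3 and C6. C5-N9 drops to a single bond, and the triple bond C6-C3 is drawn as a double bond in that ring.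

The forecaster reasoned that the acetyl group would withdraw electron density from the dipole and lower its empty frontier orbital. It expected the main interaction to run from the filled orbital of the triple bond into that empty orbital, with the largest lobe on C5, a placement that is probably mistaken, since in a diazo ketone that orbital lies mainly on the nitrogens. The forecaster reasoned that the frontier gap would be modest for an unactivated alkyne and a moderately electron-poor dipole, and it inferred its barrier from that gap. Having placed that lobe on C5, the forecaster expected the strongest overlap at C5-C6, and it reasoned that this contact should be shorter at the saddle point than N1-C3. The forecaster pictured long bonds and an alkyne only beginning to bend, and it concluded that the transition state would be central.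

The calculation locates a saddle point with a single imaginary frequency of 489i cm-1, and the path has a single stage. Its geometry has C5-C6 at 2.27 Å at the transition state. The forecast of 2.22 Å for C5-C6 is 0.05 Å shorter than the calculated value and counts as a hit. The other forming bond appears as N1-C3 at 2.18 Å. The forecast of 2.40 Å for N1-C3 is 0.22 Å longer than the calculated value. The forecast that C5-C6 would be shorter than N1-C3 at the saddle point does not hold. The path ends with C5-C6 at 1.50 Å at the product end of the path and N1-C3 at 1.42 Å.

The frontier orbitals of the separate molecules come next. Partner A has the HOMO of partner A at -6.9 eV at B3LYP-D3(BJ)/def2-SVP and the LUMO of partner A at -2.2 eV at B3LYP-D3(BJ)/def2-SVP. Partner B has the HOMO of partner B at -6.7 eV at B3LYP-D3(BJ)/def2-SVP and the LUMO of partner B at -0.7 eV at B3LYP-D3(BJ)/def2-SVP. The gap from the HOMO of partner A to the LUMO of partner B at B3LYP-D3(BJ)/def2-SVP, 6.2 eV, is larger than the gap from the HOMO of partner B to the LUMO of partner A at B3LYP-D3(BJ)/def2-SVP, 4.5 eV.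

The question of height needs a convention: energies are given in electronic energy at ωB97M-V/def2-TZVP//B3LYP-D3(BJ)/def2-SVP in the gas phase and a barrier is counted from the separated molecules, unless something else is named. One cost on the climb is 22.0 kcal/mol of electronic energy to distort partner A into its transition-state shape at B3LYP-D3(BJ)/def2-SVP in the gas phase. Beside it stands 12.0 kcal/mol of electronic energy to distort partner B into its transition-state shape at B3LYP-D3(BJ)/def2-SVP in the gas phase. Against these two costs comes an electronic interaction energy of -22.4 kcal/mol between the two distorted partners at the transition state at B3LYP-D3(BJ)/def2-SVP in the gas phase. The 22.0 kcal/mol of electronic energy to distort partner A, the 12.0 kcal/mol of electronic energy to distort partner B and the electronic interaction energy of -22.4 kcal/mol between them add up to the barrier of 11.6 kcal/mol in electronic energy above the separated molecules at B3LYP-D3(BJ)/def2-SVP in the gas phase. For the step as a whole the computed value is a 17.0 kcal/mol barrier at ωB97M-V/def2-TZVP//B3LYP-D3(BJ)/def2-SVP in the gas phase, in electronic energy, above the separated molecules. The blind forecast of 18.0 kcal/mol for the barrier in electronic energy above the separated molecules at ωB97M-V/def2-TZVP//B3LYP-D3(BJ)/def2-SVP in the gas phase lies 1.0 kcal/mol over the calculated value and counts as a hit. Past the saddle point comes a reaction energy of -50.9 kcal/mol at ωB97M-V/def2-TZVP//B3LYP-D3(BJ)/def2-SVP in the gas phase, in electronic energy, between the separate, relaxed molecules of the two sides.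

There remains the question of how far the bonds have come at the saddle point. Here bond orders are Wiberg bond orders in the IAO basis and charges are IAO charges, at B3LYP-D3(BJ)/def2-SVP. The two forming bonds show a bond order of 0.29 for C5-C6 at the transition state and a bond order of 0.32 for N1-C3. Among the bonds present from the start, the same structure has a bond order of 1.25 for C5-N9, a bond order of 2.51 for C6-C3 and a bond order of 2.28 for N9-N1. Between the two molecules, partner A has given up 0.04 e of charge at the transition state, and partner B has taken up 0.04 e of charge at the transition state. At the transition state, C5-C6 and N1-C3 are about equally far along. The two forming bonds have made 29% of their change in bond order on average at the transition state. The blind forecast that the transition state would be central does not hold: the saddle point is early.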